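Start with what sits on the reacting atoms in `Br[C:1]#[N+:5][O-:8].c1coc([C:4]#[N:3])n1>>Br[c:1]1[n:5][o:8][c:4](-c2ncco2)[n:3]1`: C1 carries a bromine atom, and C4 carries an oxazole ring, joined through the ring carbon that stands between the ring oxygen and the ring nitrogen.

As drawn, from left to right, this step is a 1,3-dipolar cycloaddition of a nitrile oxide to a nitrile.

The left-hand molecule, `Br[C:1]#[N+:5][O-:8]`, is a chain of three reacting atoms with bromine at one end. C1 is triple-bonded to N5, and N5 is singly bonded to O8. N5 bears the formal positive charge, O8 bears the formal negative charge, and O8 has no other neighbour. The other molecule, `c1coc([C:4]#[N:3])n1`, is an oxazole with a cyano group on its ring. C4 is the cyano carbon and N3 is the cyano nitrogen, joined by a triple bond, and N3 has no other neighbour. The atoms of the oxazole ring carry no labels, and none of its bonds is among those that change as drawn.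

Two bonds form. C1-N3 joins the carbon of the nitrile oxide to the nitrogen of the nitrile, and O8-C4 joins the oxygen of the nitrile oxide to the carbon of the nitrile. C1-N5 and N3-C4 are drawn as triple bonds on the left and as ring bonds on the right. At the saddle point the reacting atoms form a ring of five atoms.

New in the product `Br[c:1]1[n:5][o:8][c:4](-c2ncco2)[n:3]1` is a five-membered ring holding two nitrogens, one oxygen and two carbons. One ring carbon, C1, bears the bromine, the other, C4, bears the oxazole ring, and the formal charges are gone.

Barriers from the separated molecules, in electronic energy, in the gas phase, on geometries optimised at B3LYP-D3(BJ)/def2-SVP.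

+3.1 kcal/mol: by so much this step's barrier moves from B3LYP-D3(BJ)/def2-SVP, 9.4 kcal/mol, to ωB97M-V/def2-TZVP, 12.5 kcal/mol.

Among the 63 steps of its class computed alike the median move is +3.8 kcal/mol; between +3.1 kcal/mol and +4.5 kcal/mol lie eight of ten: this step lies at the lower edge of that span.

What to allow for on a next step of this class computed alike: 0.7 kcal/mol around the barrier at B3LYP-D3(BJ)/def2-SVP with the class's median added, as in eight of ten or more of these steps.

On this step itself 9.4 kcal/mol with the median added gives 13.2 kcal/mol, 0.7 kcal/mol from the 12.5 kcal/mol at ωB97M-V/def2-TZVP: within that allowance; without the median added the miss is 3.1 kcal/mol; this step is one of the 63 steps counted.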